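The bonds to make and break in `O=[c:8]1[o:7][n:1][c:9](-[c:5]2cccc(-c3cc(F)cc(F)c3)c2)[o:4]1>>O=[C:8]=[O:7].Fc1cc(F)cc(-c2ccc[c:5]([N:1]=[C:9]=[O:4])c2)c1` are these: C5-N1 forms, while C5-C9, N1-O7 and C8-O4 break. As drawn, from left to right, this step is a loss of carbon dioxide from a dioxazolone to an isocyanate (the Lossen type).

What do you have on the left? One molecule, `O=[c:8]1[o:7][n:1][c:9](-[c:5]2cccc(-c3cc(F)cc(F)c3)c2)[o:4]1`, built around a five-membered ring of C8, O7, N1, C9 and O4. Walk round that ring with me. C8 carries a carbonyl oxygen outside the ring and is bonded to both ring oxygens, O7 and O4. O7 is bonded to N1, and N1 shares a double bond with C9, a double bond that stands on both sides of the arrow. C9 closes the ring through O4.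

What sits on C9? An aryl group, attached through its ring carbon C5. That benzene ring has one further substituent, meta to C5: a second benzene ring with two fluorine atoms, each meta to the bond that joins the two rings. None of these outer atoms carries a label, and the drawing leaves them unchanged.

Now, what is new on the right? The aryl group has passed from C9 to N1, its neighbour in the old ring. The ring has opened at N1-O7 and at C8-O4, and C8 comes away with O7 and its carbonyl oxygen as `O=[C:8]=[O:7]`. O7-C8 rises to a double bond, giving C8 two double bonds. The other product is `[O:4]=[C:9]=[N:1][c:5]1cccc(-c2cc(F)cc(F)c2)c1`. C9-O4 rises to a double bond, and C9 now stands between N1 and O4 with a double bond to each, while N1 bears C5.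

Electronic energies in the gas phase, barriers from the reactant at its lowest located minimum; both levels on geometries from B3LYP-D3(BJ)/def2-SVP. At M06-2X/def2-TZVP this step's barrier is 49.7 kcal/mol, at ωB97M-V/def2-TZVP 44.9 kcal/mol: a move by -4.8 kcal/mol. Over 132 steps of the class, computed alike, that change has a median of -4.2 kcal/mol; its middle eight tenths run from -4.8 kcal/mol to -3.6 kcal/mol: this step lies at the lower edge of that span. What to allow for on a next step of this class computed alike: 0.6 kcal/mol around the barrier at M06-2X/def2-TZVP with the class's median added, as in eight of ten or more of these steps. Tried on this step: 45.5 kcal/mol expected, 44.9 kcal/mol found at ωB97M-V/def2-TZVP: off by 0.6 kcal/mol, inside the allowance.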